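How does this bridged molecule come apart, which bonds give way, and how high is the climb on the way there?

Let us begin with the drawing: `CS[C:7]1=[CH:4][C@@H:10]2[CH:6]=[C:1](C(F)(F)F)[C@H:3]1[C:5](=O)[O:2]2>>O=[C:5]=[O:2].CS[c:7]1[cH:3][c:1](C(F)(F)F)[cH:6][cH:10][cH:4]1`. On the left, the six-membered ring runs through C3, C7, C4, C10, C6 and C1, and its drawn double bonds are C7-C4 and C1-C6. A methylthio group sits on C7 and a trifluoromethyl group sits on C1, so both groups stand right next to C3. C3 also carries C5, the carbonyl carbon, and C5 is bonded to O2, which is bonded to C10. C3 and C10 are therefore the two bridgeheads, spanned by the two-atom bridge of C5 and O2. Two bonds break as drawn, C3-C5 and C10-O2. The right side shows carbon dioxide and a six-membered aromatic ring that still bears both groups.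

The step drawn here, read from left to right, is a retro-Diels-Alder loss of carbon dioxide from the bicyclic adduct of a 2-pyrone and an alkyne.

What would one expect from these structures? The forecaster reasoned that both bridge bonds would break in one concerted event. The forecaster thought C10-O2 should be weaker than C3-C5, with its bridgehead carbon allylic. The forecaster expected C10-O2 to be the more advanced at the transition state, with C3-C5 lagging inside the same stage. A strongly exothermic step was expected, because the ring should become aromatic and carbon dioxide should leave. The forecaster concluded that the transition state should resemble the reactant and lie early. The forecaster judged that the barrier should be typical of related cycloreversions.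

Now for the calculation. Unless something else is named, an energy here is an electronic energy at B3LYP-D3(BJ)/def2-SVP in the gas phase, and a barrier is counted from the minimum at the reactant end of the path. Bond orders are Wiberg bond orders in the IAO basis.

Take the two bridge bonds, C3-C5 and C10-O2: at 1% of the stretch of the path in which the bonds change the electronic energy at B3LYP-D3(BJ)/def2-SVP in the gas phase is 5.2 kcal/mol above the minimum at the reactant end of the path, with C3-C5 at 1.56 Å (bond order 0.88), C10-O2 at 1.57 Å (0.81).

Where does the transition state lie? The transition state lies at 34% of the stretch of the path in which the bonds change. The blind forecast that the transition state would be early holds: judged by how far the bond changes have come at the transition state, 36% on average (under 40% early, over 60% late), the transition state is early; the per cent of the stretch says where it lies on the way, which is another measure.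

Do C10-O2 and C3-C5 change together or one after the other? C10-O2 reaches half of its change at 34% of the stretch of the path in which the bonds change, and C3-C5 reaches half of its change at 55% of that stretch. The blind forecast that C10-O2 would change before C3-C5 along the path holds: along the path C3-C5 lags behind C10-O2.

Does the path run in one stage or in several? The forecast that the path would run in one stage holds: the path has a single stage.

How high is the climb to that transition state? The calculation gives an 18.4 kcal/mol barrier in electronic energy above the minimum at the reactant end of the path at ωB97M-V/def2-TZVP//B3LYP-D3(BJ)/def2-SVP in the gas phase, and next to it stands a 13.5 kcal/mol barrier in electronic energy above the minimum at the reactant end of the path at B3LYP-D3(BJ)/def2-SVP in the gas phase. The blind forecast of 28.0 kcal/mol for the barrier in electronic energy above the minimum at the reactant end of the path at B3LYP-D3(BJ)/def2-SVP in the gas phase was 14.5 kcal/mol too high.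

Beyond the saddle point, look again at C3-C5 and C10-O2: at 98% of the stretch of the path in which the bonds change the electronic energy at B3LYP-D3(BJ)/def2-SVP in the gas phase is 24.1 kcal/mol below the minimum at the reactant end of the path, with C3-C5 at 2.35 Å (bond order 0.09), C10-O2 at 2.42 Å (0.02).

At 98% of that stretch the path is not yet at its end: the energy there lies 28.5 kcal/mol above the minimum at the product end of the path. The step has a reaction energy in electronic energy between the minima at the two ends of the path at B3LYP-D3(BJ)/def2-SVP in the gas phase that comes to -52.6 kcal/mol.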